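Begin with what the forecaster could see. It saw `[CH2:9]=[CH:1][O:2][CH2:5][C:7](=[CH2:8])c1ccc(F)cc1` and `[CH2:5]=[C:7]([CH2:8][CH2:9][CH:1]=[O:2])c1ccc(F)cc1`, the list of bonds that change, the level, the medium and the question; it saw no number from any calculation. Look at the drawing with it. O2 joins C5 on one side and C1 on the other, C1 carries a double bond to C9, and C5 is bonded to C7, which holds the fluorophenyl group and a double bond to C8. What has to change? C9-C8 forms and O2-C5 breaks. C1-O2 rises to a double bond and C5-C7 rises to a double bond, while C9-C1 drops to a single bond and C7-C8 drops to a single bond. The six reacting atoms form a ring at the transition state, and the arrangement you are asked about is the boat.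

As drawn, from left to right, this step is a Claisen-type [3,3]-sigmatropic rearrangement of an allyl vinyl or allyl aryl ether, sulfide or amine.

What height should such a step have? The forecaster reasoned that trading a carbon-oxygen single bond and a carbon-carbon double bond for a carbonyl and a new carbon-carbon single bond would make the step exothermic. The forecaster judged that the boat would suffer eclipsing of the two three-atom fragments and would sit above the alternative arrangement. The forecaster argued that the fluorophenyl group on C7 should stabilise partial positive charge on the allyl piece as the carbon-oxygen bond loosened (probably a mistake, since C7 is the middle carbon of that piece and such charge sits mainly on its ends), and that this would ease the barrier a little. A figure for the barrier was expected to come out of those two effects. And the geometry? The forecaster pictured O2-C5 as clearly stretched and C9-C8 as still long, and it reasoned that the aryl group and the boat would loosen the arrangement further. The forecaster concluded that a transition state with one bond well loosened and the other partly formed, in an exothermic step, would be central, neither early nor late.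

Now turn to the calculation. It locates a saddle point with a single imaginary frequency of 454i cm-1, and along the path the bonds change in one stage. Which bonds carry the motion? Of the stretching of the two forming and breaking bonds in the imaginary mode, C9-C8 makes up 49%; of the stretching of the two forming and breaking bonds in the imaginary mode, O2-C5 makes up 51%.

How high is that saddle point? Unless something else is named, an energy here is an electronic energy at ωB97M-V/def2-TZVP on geometries from B3LYP-D3(BJ)/def2-SVP in the gas phase, and a barrier is counted from the minimum at the reactant end of the path. Keeping the structures of the saddle point and of the minima on both sides as B3LYP-D3(BJ)/def2-SVP gave them, the barrier in electronic energy above the minimum at the reactant end of the path in the gas phase is 31.0 kcal/mol at B3LYP-D3(BJ)/def2-SVP, 29.5 kcal/mol at B3LYP-D3(BJ)/6-31G(d), 36.4 kcal/mol at M06-2X/6-311+G(d,p), 35.9 kcal/mol at ωB97X-D/def2-TZVP and 36.0 kcal/mol at ωB97M-V/def2-TZVP. The blind forecast of 31.0 kcal/mol for the barrier in electronic energy above the minimum at the reactant end of the path at ωB97M-V/def2-TZVP//B3LYP-D3(BJ)/def2-SVP in the gas phase was 5.0 kcal/mol too low. The far side of the saddle point brings a reaction energy of -13.8 kcal/mol in electronic energy between the minima at the two ends of the path at ωB97M-V/def2-TZVP//B3LYP-D3(BJ)/def2-SVP in the gas phase.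

What about the lengths? For the new bond, the path ends with a C9-C8 distance of 1.55 Å at the product end of the path, and the optimised structure of the saddle point has a C9-C8 distance of 2.38 Å at the transition state. The forecast of 2.30 Å for C9-C8 was 0.08 Å too short, which counts as a hit. For the breaking bond, the path starts from an O2-C5 distance of 1.42 Å at the reactant end of the path, and the same structure has an O2-C5 distance of 1.93 Å at the transition state. The forecast of 1.95 Å for O2-C5 was 0.02 Å too long, which counts as a hit.

How far have the bonds come by this point? The charges are IAO charges and the bond orders are of Wiberg's kind, in the IAO basis, at B3LYP-D3(BJ)/def2-SVP. The two bonds that form and break stand at a bond order of 0.31 for C9-C8 at the transition state and a bond order of 0.43 for O2-C5. Then come a bond order of 1.40 for C1-O2 and a bond order of 1.34 for C5-C7. The remaining pair stands at a bond order of 1.51 for C9-C1 and a bond order of 1.49 for C7-C8. C9-C8 has made 32% of its change in bond order, and O2-C5 has made 54% of its change in bond order. At the transition state, O2-C5 is further along than C9-C8. The two forming and breaking bonds have made 43% of their change in bond order on average at the transition state. The blind forecast that the transition state would be central holds: this is a central transition state.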